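`N#C[C:2]1=[CH:8][CH:7]=[CH:4]CC1.C[C:6]#[C:5]C#N>>C[C:6]1=[C:5](C#N)[C@@H:4]2CC[C@@:2]1(C#N)[CH:8]=[CH:7]2`

`C[C:2]1=[CH:8][CH:7]=[CH:4]CC1.C[C:6]#[C:5]C#N>>C[C@:2]12CC[C@H:4]([CH:7]=[CH:8]1)[C:5](C#N)=[C:6]2C`

The pair shown is made of two reactions of a single class: each time, from left to right as drawn, a Diels-Alder reaction with an alkyne as the dienophile.

Notes to self: one change only, the group on C2 is a cyano group in the cyano member and a methyl group in the methyl member. Left-hand side of each reaction: two separate molecules. One is a six-membered carbon ring with double bonds at C2-C8 and C7-C4 and the varied group on C2. The other is the open-chain alkyne, identical in both members, with C6 and C5 as its triple-bonded carbons. Right-hand side of each reaction: a single bicyclic molecule with C2 and C4 as its bridgehead atoms. Two bonds form, the same two in both members: C2-C6 and C4-C5. They close a new six-membered ring of C2, C6, C5, C4, C7 and C8. No pair of atoms comes apart; the change elsewhere is in bond multiplicity. C2-C8 and C7-C4 drop to single bonds, and C8-C7 rises to a double bond. C6-C5 is drawn triple on the left-hand side and double on the right-hand side. The varied group sits directly on C2, an atom whose bonds change, on both sides. On the right-hand side, C2 is bonded to C6, C8, a ring methylene carbon and that group.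

A difference of 1.0 kcal/mol or less is too close to call; above that, the lower reaction energy is the more negative or less positive one; one definition serves both members: right-hand side less left-hand side, taken between the separate, relaxed molecules of the two sides; the four reaction energies are electronic energies, computed at B3LYP-D3(BJ)/def2-SVP; the structures of reactants and products were optimised once, in the gas phase, and both media use them.

The cyano member's reaction energy in the gas phase amounts to -44.4 kcal/mol, the methyl member's to -48.5 kcal/mol; the methyl member's reaction energy is the lower of the two, by 4.1 kcal/mol.

In a conductor-like polarizable continuum model of acetonitrile the reaction energy of the cyano member is -42.7 kcal/mol and that of the methyl member -47.9 kcal/mol, so that the methyl member lies 5.2 kcal/mol lower.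

The difference, the methyl member's reaction energy less the cyano member's, is itself a reaction energy: that of a formal exchange, the methyl member's reaction run forwards and the cyano member's run backwards.

On going from the gas phase to the conductor-like model of acetonitrile the reaction energy of the cyano member shifts by +1.7 kcal/mol, the one of the methyl member by +0.6 kcal/mol; the difference between the two changes by 1.1 kcal/mol, from -4.1 kcal/mol to -5.2 kcal/mol.

In this class, where 112 pairs of 157 reactions are counted, this change of medium shifts a reaction energy by 1.0 kcal/mol and the difference within a pair by 0.4 kcal/mol, median sizes; in eight pairs out of ten the difference changes by at most 0.9 kcal/mol; of 92 pairs with a lower member in the gas phase, that member is still the lower in the conductor-like model of acetonitrile in 84, the other one in none, and the call is too close in 8; this pair was itself counted for the class.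

For a pair of the class that was not counted, the difference in the conductor-like model of acetonitrile can be put equal to the one in the gas phase, a rule that is off by 0.9 kcal/mol or less eight times out of ten; of the 92 ranked pairs the ranking survives in 84; single reaction energies are shifted at least twice as much, 1.0 kcal/mol against 0.4 kcal/mol in the median; the counts compare one setting with the other and give no verdict on the continuum model.

Carried over unchanged, this pair's difference would be off by 1.1 kcal/mol, outside the 0.9 kcal/mol allowed; the methyl member stays the lower member, in the gas phase and in the conductor-like model of acetonitrile.

How often such an estimate holds was counted on some computed cases of the class; for further cases it may hold less often.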